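The forecaster saw `C[C:9](C)=[N+:7]=[N-:3].Fc1ccccc1C[C:6]#[CH:2]>>C[C:9]1(C)[N:7]=[N:3][CH:2]=[C:6]1Cc1ccccc1F` and thought first of C9 with its two methyl groups.

The step drawn here, read from left to right, is a 1,3-dipolar cycloaddition of a diazo compound to an alkyne.

Partner A is `C[C:9](C)=[N+:7]=[N-:3]`, which bears N3, N7 and C9, and partner B is `[CH:2]#[C:6]Cc1ccccc1F`, which bears C2 and C6. What does the drawing itself settle? Two bonds form, C9-C6 and N3-C2. The product holds a ring of five atoms, with the two methyl groups on C9 and the fluorobenzyl group on C6. C9-N7 drops to a single bond, and the triple bond C6-C2 is a double bond in the product.

What would somebody expect from these structures alone? The forecaster reasoned that the methyl groups would make C9 electron rich. It judged that the alkyne would be unactivated, with only an alkyl substituent. The forecaster concluded that the carbon-carbon bond should form ahead of the nitrogen-carbon bond. That order should leave the carbon-carbon distance the shorter of the two at the saddle point. The forecaster argued that the methyl groups would also resist the substituted carbon C6. That resistance should lengthen the forming carbon-carbon bond somewhat and add to the barrier. The forecaster pictured both new bonds as still extended at the saddle point, and it concluded that the transition state should be early.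

What does the saddle point look like? The optimised structure has a single imaginary frequency of 448i cm-1, and along the path the bonds change in one stage.

How long is the carbon-carbon contact there? The computed geometry has C9-C6 at 2.34 Å at the transition state. The forecast of 2.25 Å for C9-C6 was 0.09 Å too short, which counts as a hit. The new bond then ends with C9-C6 at 1.51 Å at the product end of the path.

And the contact between nitrogen and carbon? The same geometry carries N3-C2 at 2.26 Å at the transition state. The forecast of 2.55 Å for N3-C2 was 0.29 Å too long. The guess that the carbon-carbon distance would be the shorter of the two at the saddle point does not hold. The ring then closes with N3-C2 at 1.43 Å at the product end of the path.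

How do the two contacts share the motion across the saddle point? Of the stretching of the two forming bonds in the imaginary mode, C9-C6 makes up 57%, and of the stretching of the two forming bonds in the imaginary mode, N3-C2 makes up 43%.

Which frontier orbitals face each other? Partner A has the HOMO of partner A at -5.4 eV at B3LYP-D3(BJ)/def2-SVP and the LUMO of partner A at -1.0 eV at B3LYP-D3(BJ)/def2-SVP. Partner B has the HOMO of partner B at -6.8 eV at B3LYP-D3(BJ)/def2-SVP and the LUMO of partner B at -0.5 eV at B3LYP-D3(BJ)/def2-SVP. The gap from the HOMO of partner B to the LUMO of partner A at B3LYP-D3(BJ)/def2-SVP, 5.8 eV, is larger than the gap from the HOMO of partner A to the LUMO of partner B at B3LYP-D3(BJ)/def2-SVP, 4.8 eV.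

Which way does charge travel? Charges are IAO charges and bond orders are Wiberg bond orders in the IAO basis, at B3LYP-D3(BJ)/def2-SVP. In the calculation, partner A has given up 0.11 e of charge at the transition state, and partner B has taken up 0.11 e of charge at the transition state. At the nitrogen end of the diazo unit, the path starts with N3 with a charge of -0.18 e at the reactant end of the path, and the saddle point has N3 with a charge of -0.11 e at the transition state. On the alkyne, the terminal carbon starts as C2 with a charge of -0.22 e at the reactant end of the path and stands at the saddle point as C2 with a charge of -0.25 e at the transition state. Its neighbour starts as C6 with a charge of -0.04 e at the reactant end of the path and stands there as C6 with a charge of -0.08 e at the transition state.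

How far have the bonds come at the saddle point? The bond order of C9-C6 at the transition state, 0.28, and that of N3-C2, 0.28, are about the same. Among the bonds that the partners bring along, the structure has a bond order of 1.28 for C9-N7 at the transition state, a bond order of 2.56 for C6-C2 and a bond order of 2.27 for N7-N3. C9-C6 has made 28% of its change in bond order, and N3-C2 has made 24% of its change in bond order. On average the two forming bonds stand at 26% of their change in bond order. The blind forecast that the transition state would be early holds: the saddle point is early.

Now the energies. What follows is electronic energy at ωB97M-V/def2-TZVP on geometries from B3LYP-D3(BJ)/def2-SVP in the gas phase, with each barrier counted from the complex of the two partners, wherever nothing else is named. The whole step comes with a -54.7 kcal/mol reaction energy at ωB97M-V/def2-TZVP//B3LYP-D3(BJ)/def2-SVP in the gas phase, in electronic energy, between the minima at the two ends of the path. The climb to the saddle point comes out as a barrier of 19.0 kcal/mol at ωB97M-V/def2-TZVP//B3LYP-D3(BJ)/def2-SVP in the gas phase, in electronic energy, above the complex of the two partners. The blind forecast of 17.0 kcal/mol for the barrier in electronic energy above the complex of the two partners at ωB97M-V/def2-TZVP//B3LYP-D3(BJ)/def2-SVP in the gas phase was 2.0 kcal/mol too low, which counts as a hit.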